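As drawn, the alkene `C[CH:4]=[CH2:5]` carries a methyl group on C4, while C5 is an unsubstituted methylene end. Its partner `CN1N[C:1](=O)[C:9]1=O` is a four-membered ring in which two carbonyl carbons, C1 and C9, are bonded to each other. C1 is attached to the ring nitrogen that bears hydrogen, and C9 to the ring nitrogen that bears the methyl group. The product `CN1N[C:1](=O)[CH:4](C)[CH2:5][C:9]1=O` is a six-membered ring with the two alkene carbons set between the two carbonyl carbons. To arrive there, C4-C1 forms and C5-C9 forms, C1-C9 breaks, and C4-C5 drops to a single bond. At the saddle point the reacting atoms C1, C4, C5 and C9 make up a ring of four atoms.

The saddle point and the minima on both sides of it were optimised at B3LYP-D3(BJ)/def2-SVP in the gas phase; every other level discussed below is a single point on those geometries. Two questions are open for this case. How high is the barrier of the insertion at the level of the geometry? What does each of the other levels give for the same step?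

A convention has to be fixed for the energies: barriers are counted from the separated molecules; unless something else is named they are given in electronic energy, in the gas phase, at B3LYP-D3(BJ)/def2-SVP. The optimisation level itself yields a barrier in electronic energy above the separated molecules at B3LYP-D3(BJ)/def2-SVP in the gas phase that comes to 52.9 kcal/mol. The calculation with the next level in the series returns a barrier in electronic energy above the separated molecules at B3LYP/def2-SVP//B3LYP-D3(BJ)/def2-SVP in the gas phase that comes to 60.1 kcal/mol. The third level supplies a barrier in electronic energy above the separated molecules at ωB97M-V/def2-TZVP//B3LYP-D3(BJ)/def2-SVP in the gas phase that comes to 57.0 kcal/mol.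

The shifts against the level of the geometry are taken in the same order. In the calculation, going from B3LYP-D3(BJ)/def2-SVP to B3LYP/def2-SVP//B3LYP-D3(BJ)/def2-SVP, in electronic energy in the gas phase, raises the barrier, counted from the separated molecules, by 7.2 kcal/mol. For the remaining level, going from B3LYP-D3(BJ)/def2-SVP to ωB97M-V/def2-TZVP//B3LYP-D3(BJ)/def2-SVP, in electronic energy in the gas phase, raises the barrier, counted from the separated molecules, by 4.1 kcal/mol.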